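Which groups sit on the reacting atoms of `O=[c:5]1[o:1][c:3](-c2cccc(-c3cccc(Cl)c3)c2)[n:4][s:8]1>>O=[C:5]=[O:1].Clc1cccc(-c2cccc([C:3]#[N+:4][S-:8])c2)c1`?

As drawn, from left to right, this step is a loss of carbon dioxide from a 1,3,4-oxathiazol-2-one to a nitrile sulfide.

The reactant `O=[c:5]1[o:1][c:3](-c2cccc(-c3cccc(Cl)c3)c2)[n:4][s:8]1` is a five-membered ring of two carbons, one oxygen, one nitrogen and one sulfur. C5 lies between O1 and S8 and carries a carbonyl oxygen outside the ring. C3 lies between O1 and N4 and carries a benzene ring. That benzene ring bears, meta to C3, a second benzene ring, and this one has a chlorine atom meta to the bond that joins the two rings. N4 and S8 carry no substituent.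

Which bonds are gone on the product side? Two ring bonds break, C3-O1 and S8-C5. These two bonds share no atom, and breaking both cuts the ring into two fragments: one holds C5 and O1, the other C3, N4 and S8.

Which bonds are new? No bond joins a new pair of atoms: each bond on the product side links atoms that are already bonded in the reactant.

What are the two fragments? The one with C5 and O1 is carbon dioxide, `O=[C:5]=[O:1]`, and C5-O1 rises to a double bond. The other is `[S-:8][N+:4]#[C:3]c1cccc(-c2cccc(Cl)c2)c1`, in which C3, N4 and S8 form an open chain on the benzene ring. C3 and N4 share a triple bond there, where the reactant has a double bond. N4 bears a formal positive charge and S8 a formal negative charge.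

A reaction energy is the difference between the separate, relaxed molecules of the two sides; the two levels differ in how the energy is computed, not in the structures: the geometries are those of B3LYP-D3(BJ)/def2-SVP; all energies are electronic energies in the gas phase. At B3LYP/def2-SVP this step's reaction energy is 9.9 kcal/mol; at B3LYP-D3(BJ)/def2-SVP it is 14.8 kcal/mol; that is a shift of +4.9 kcal/mol. In this class, with 261 steps counted, the median shift is +4.8 kcal/mol and eight of ten fall between +4.5 kcal/mol and +5.3 kcal/mol; this step is among those counted and lies inside that span. For a further step in this class, add 4.8 kcal/mol to the value at B3LYP/def2-SVP, and the result estimates that step's reaction energy at B3LYP-D3(BJ)/def2-SVP, with a margin of 0.5 kcal/mol, that span's farthest reach from its median; the margin tells how well the one level can stand in for the other in this class, not how accurate either is. Applied to this step, the rule turns 9.9 kcal/mol into 14.7 kcal/mol (plus 4.8 kcal/mol); the value computed at B3LYP-D3(BJ)/def2-SVP is 14.8 kcal/mol, a gap of 0.1 kcal/mol, inside the margin.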